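`C[C:4]1(C)[CH:8]=[CH:6][C:2](Oc2ccccc2)=[CH:3][S:9]1>>C[C:4](C)=[CH:8]/[CH:6]=[C:2](/Oc1ccccc1)[CH:3]=[S:9]`

`CC[C:2]1=[CH:3][S:9][C:4](C)(C)[CH:8]=[CH:6]1>>CC/[C:2]([CH:3]=[S:9])=[CH:6]/[CH:8]=[C:4](C)C`

The two reactions shown share their class: either one, taken from left to right as drawn, is a six-electron ring opening of a 2H-thiopyran, in which the bond from sulfur to the saturated ring carbon breaks, to an open-chain thiocarbonyl compound with a cis middle double bond.

In both the phenoxy member and the ethyl member, the left-hand side is a six-membered ring of one sulfur and five carbons, with one saturated ring carbon bearing two methyl groups. The right-hand side of each is an open chain with a sulfur at one end and a carbon bearing the two methyl groups at the other.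

The bond changes are the same in both members. S9-C4 breaks, which opens the ring and leaves S9 and C4 as the two ends of the chain. C4-C8 rises to a double bond, C6-C2 rises to a double bond, and S9-C3 rises to a double bond. C8-C6 drops to a single bond, and C2-C3 drops to a single bond.

The one group that is changed stands on C2. In the phenoxy member, C2 carries a phenoxy group, attached through its oxygen. In the ethyl member, C2 carries an ethyl group, attached through its methylene carbon. On each side of each reaction, the group therefore sits directly on an atom whose bonds change, as C2 is an end of both C6-C2 and C2-C3. C2 is neither end of S9-C4: C3 stands between C2 and S9, and C6 and C8 stand between C2 and C4.

The four numbers rest on the structures optimised in the gas phase; only the medium changes; the reaction energies stay electronic and at B3LYP-D3(BJ)/def2-SVP; right-hand side less left-hand side, taken between the reactant and the product, each at its lowest located minimum: that is either member's reaction energy; lower means further towards the negative; at 1.0 kcal/mol or less apart, two reaction energies are too close to call.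

For the reaction energy in the gas phase the calculation returns 11.8 kcal/mol for the phenoxy member and 10.5 kcal/mol for the ethyl member; the two differ by 1.3 kcal/mol, with the ethyl member the lower.

In a conductor-like polarizable continuum model of toluene, 11.4 kcal/mol is computed as the reaction energy of the phenoxy member, 9.6 kcal/mol as that of the ethyl member: the ethyl member is lower in reaction energy by 1.8 kcal/mol.

The difference, the ethyl member's reaction energy less the phenoxy member's, is itself a reaction energy: that of a formal exchange, the ethyl member's reaction run forwards and the phenoxy member's run backwards.

Between the gas phase and the conductor-like model of toluene the shifts in reaction energy are -0.4 kcal/mol for the phenoxy member, -0.9 kcal/mol for the ethyl member; the difference between the two changes by 0.5 kcal/mol, from -1.3 kcal/mol to -1.8 kcal/mol.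

From 205 reactions of this class 222 pairs were formed and counted: one reaction energy shifts by 0.7 kcal/mol and a pair's difference by 0.3 kcal/mol (median sizes); in eight pairs out of ten the difference changes by 0.6 kcal/mol at most; for the 181 pairs that can be ranked in the gas phase, the ranking in the conductor-like model of toluene is the same in 177, reversed in none and too close to call in 4; this pair is part of that count.

Looking ahead to the next pair of this class, estimate the difference in the conductor-like model of toluene by the one in the gas phase; eight times out of ten the two lie within 0.6 kcal/mol; the ranking is kept in 177 of 181 ranked pairs; for a single reaction energy the median shift is 0.7 kcal/mol, two times the difference's 0.3 kcal/mol or more; what is measured is the change of medium, not the error of the continuum model.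

This pair: a change of 0.5 kcal/mol in the difference, within the 0.6 kcal/mol that covers eight pairs in ten; and the ethyl member keeps the lower reaction energy from the gas phase to the conductor-like model of toluene.

How often such an estimate holds was counted on some computed cases of the class; for further cases it may hold less often.

With the geometries unchanged, a better level, ωB97M-V/def2-TZVP, gives gas-phase reaction energies of +19.3 kcal/mol for the phenoxy member and +17.5 kcal/mol for the ethyl member.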